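Study notes: one saddle point, several barriers.

Start with the structures. In `[CH:5]#[N+:7][O-:3]` the carbon C5 carries one hydrogen and is triply bonded to N7, which bears a formal plus charge; O3 sits on N7 and bears the formal minus charge. In `C[C:9](c1ncco1)=[O:6]` the carbonyl carbon C9 carries a methyl group and an oxazole ring, attached through the ring carbon between the ring oxygen and the ring nitrogen, and O6 is double-bonded to C9.

The whole step as drawn: `[CH:5]#[N+:7][O-:3].C[C:9](c1ncco1)=[O:6]>>C[C@:9]1(c2ncco2)[O:3][N:7]=[CH:5][O:6]1`

C5-O6 forms and O3-C9 forms. O6-C9 drops to a single bond, and C5-N7 drops from a triple to a double bond. The product contains a new five-membered ring made of C9, O3, N7, C5 and O6.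

As drawn, from left to right, this step is a 1,3-dipolar cycloaddition of a nitrile oxide to a carbonyl group.

What I want to pin down: how high is the barrier, where does it stand in each kind of energy, and from which zero is it counted?

Baseline convention for everything below: barriers are counted from the separated molecules; unless something else is named they are given in electronic energy, in the gas phase, at ωB97M-V/def2-TZVP//B3LYP-D3(BJ)/def2-SVP. The bare number from the calculation is a barrier of 15.8 kcal/mol in electronic energy above the separated molecules at ωB97M-V/def2-TZVP//B3LYP-D3(BJ)/def2-SVP in the gas phase.

Now walk through the kinds of energy. Zero-point energy is the opening correction, and with it the calculation places the saddle point at a barrier of 17.1 kcal/mol in electronic energy with zero-point energy above the separated molecules at ωB97M-V/def2-TZVP//B3LYP-D3(BJ)/def2-SVP in the gas phase. Enthalpy comes next, with a barrier of 16.1 kcal/mol in enthalpy above the separated molecules at ωB97M-V/def2-TZVP//B3LYP-D3(BJ)/def2-SVP in the gas phase. Then free energy, where the entry for my notes is a barrier of 28.3 kcal/mol in free energy (harmonic, 1 atm) above the separated molecules at ωB97M-V/def2-TZVP//B3LYP-D3(BJ)/def2-SVP in the gas phase. Treating the low modes by Grimme's scheme gives a barrier of 28.6 kcal/mol in free energy (low modes after Grimme, 1 atm) above the separated molecules at ωB97M-V/def2-TZVP//B3LYP-D3(BJ)/def2-SVP in the gas phase.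

The standard state of a free energy for dissolved molecules is the reference concentration at which each species is taken, unit molarity for each. On that reference, the harmonic treatment comes out at a barrier of 26.4 kcal/mol in free energy (harmonic, 1 M) above the separated molecules at ωB97M-V/def2-TZVP//B3LYP-D3(BJ)/def2-SVP in the gas phase. The Grimme treatment on the same reference comes out at a barrier of 26.7 kcal/mol in free energy (low modes after Grimme, 1 M) above the separated molecules at ωB97M-V/def2-TZVP//B3LYP-D3(BJ)/def2-SVP in the gas phase.

Next question: where does the count begin? Everything so far starts from the separated molecules. The two partners also form a complex, which is a minimum at the reactant end of the path and a starting point of its own. From that complex, the calculation has a barrier of 20.9 kcal/mol in electronic energy above the complex of the two partners at ωB97M-V/def2-TZVP//B3LYP-D3(BJ)/def2-SVP in the gas phase. The free-energy count from the same complex stands at a barrier of 24.0 kcal/mol in free energy (harmonic, 1 M) above the complex of the two partners at ωB97M-V/def2-TZVP//B3LYP-D3(BJ)/def2-SVP in the gas phase.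

So the notes now carry two zeros, and they need a spacing between them. How far apart do they lie? Counted from the complex of the two partners the barrier in electronic energy at B3LYP-D3(BJ)/def2-SVP in the gas phase is 6.7 kcal/mol higher than counted from the separated molecules. The depth of the complex is no sharp number here: in a double-zeta basis close partners borrow each other's basis functions, and that lowers both the complex and the transition state by a few kcal/mol against the separated molecules.

Last question: where does the step lead?

The step shows a -21.4 kcal/mol reaction energy in electronic energy between the minima at the two ends of the path at B3LYP-D3(BJ)/def2-SVP in the gas phase.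

The path ends with a -30.7 kcal/mol reaction energy in electronic energy between the minima at the two ends of the path at ωB97M-V/def2-TZVP//B3LYP-D3(BJ)/def2-SVP in the gas phase.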